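Which bonds change in `C[SiH:6](C)[C@H:7]1[CH:9]=[CH:8][CH:4]=[C:3]1c1ccc(Cl)cc1>>C[SiH:6](C)[C@@H:9]1[CH:7]=[C:3](c2ccc(Cl)cc2)[CH:4]=[CH:8]1`, and how high is the barrier of this step?

In the reactant the dimethylsilyl group, with Si6 at its centre, stands on C7, the one saturated carbon of a five-membered ring, and C7 also bears a hydrogen. On one side of C7 lies C3, which carries the para-chlorophenyl group; on the other side lies C9, which carries a hydrogen. The remaining ring atoms, C8 and C4, each carry a hydrogen as well. The ring is a cyclopentadiene: C9-C8 and C4-C3 are drawn as double bonds, C8-C4 and C7-C3 as single bonds.

In the product the dimethylsilyl group stands on C9, and C7 is now a doubly bonded ring carbon with one hydrogen. The para-chlorophenyl group is still on C3. C7 and C9 are directly bonded in both structures, so the silicon passes from one ring carbon to its neighbour, and the ring stays five-membered.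

Si6-C9 forms and Si6-C7 breaks. In the ring, C7-C3 rises to a double bond, C8-C4 rises to a double bond, C9-C8 drops to a single bond and C4-C3 drops to a single bond. C3 is thus an end of the diene in the reactant and an inner atom of the diene in the product. The carbon bearing silicon and the carbon bearing the aryl ring are neighbours in the reactant, whereas in the product C7 stands between them. What remains is the height of the barrier for this shift.

Each number in a solvent rests on single points at the gas-phase geometries, in electronic energy at B3LYP-D3(BJ)/def2-SVP, and is set against the gas phase; the barrier is counted from the minimum at the reactant end of the path; up to 0.5 kcal/mol counts as about the same. The calculation finds a barrier of 15.1 kcal/mol in the gas phase for this step. In acetonitrile the conductor-like model lowers the barrier by 0.8 kcal/mol and SMD lowers it by 1.1 kcal/mol. In toluene the conductor-like model lowers the barrier by 0.4 kcal/mol and SMD lowers it by 0.6 kcal/mol: the first counts as about the same as in the gas phase. In the conductor-like model the barrier comes out about the same in acetonitrile and in toluene: 0.4 kcal/mol apart. By charge is meant the IAO charge.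

The labelled atoms are Si6 of the dimethylsilyl group and the ring carbons C3, C4, C7, C8 and C9, and the bonds that change at them are Si6-C9, which forms, Si6-C7, which breaks, C7-C3 and C8-C4, which rise to double bonds, and C9-C8 and C4-C3, which drop to single bonds.

The labelled atoms bear about as much charge, whatever its sign, at the transition state as at the reactant end of the path. Of every 100 steps computed alike whose labelled atoms bear about as much charge, signs aside, at the transition state, acetonitrile in the conductor-like model lowers the barrier in 46, leaves it about the same in 36 and raises it in 18: this step is one of the 46 with the lower barrier; in SMD acetonitrile lowers this step's barrier.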